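At the reactant end of the path no bond has started to change, and the two partners are still the molecules on the left of this scheme: `C[S:1]C(F)(F)F.N#Cc1ccc([C:6](=[O:3])[O:8][OH:7])cc1>>C[S@:1](C(F)(F)F)=[O:7].N#Cc1ccc([C:6]([OH:3])=[O:8])cc1`. The step drawn here, read from left to right, is an oxidation of a sulfide or thiophene at sulfur by a peracid.

The sulfur partner is the sulfide `C[S:1]C(F)(F)F`. S1 has two carbon neighbours: a methyl group on one side and a trifluoromethyl group on the other, with all three fluorine atoms on the carbon joined directly to S1. S1 carries no oxygen yet. The other partner is the peracid `N#Cc1ccc([C:6](=[O:3])[O:8][OH:7])cc1`. Walk along its reacting end: H7 is bonded to O7, O7 is joined to O8, O8 is joined to C6, and C6 carries O3 as its carbonyl oxygen. C6 is attached to a benzene ring, and a cyano group stands on the ring carbon opposite that attachment.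

Now read across to the right-hand side. O7 ends up on S1: the S1-O7 bond forms, and the product `C[S@@:1](=[O:7])C(F)(F)F` is a sulfoxide, with S1 holding the methyl group, the trifluoromethyl group and O7. The O7-O8 bond breaks, and the O7-H7 bond breaks too. H7 moves to the carbonyl oxygen of the peracid: the H7-O3 bond forms. Two bonds form and two break. Two other bonds change their order in the acid part. The C6-O3 bond drops to a single bond, and the O8-C6 bond rises to a double bond. The two oxygens on C6 trade roles: in the peracid O3 is the doubly bonded oxygen and O8 the singly bonded one, while in the carboxylic acid `N#Cc1ccc([C:6](=[O:8])[OH:3])cc1` O8 is the doubly bonded oxygen and O3 carries the former H7. The cyano group and the benzene ring are the same on both sides, as are the methyl and trifluoromethyl groups on S1. All six bond changes belong to this one step.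

Counted from the complex of the two partners, the energies are electronic, at B3LYP-D3(BJ)/def2-SVP in the gas phase; how far a bond has come is measured by the share made of its change in Wiberg bond order from end to end of the path. This step's barrier is 18.0 kcal/mol and its reaction energy -36.4 kcal/mol. The saddle point in numbers: S1-O7 2.06 Å (bond order 0.50), H7-O3 1.60 Å (bond order 0.16), O7-H7 1.02 Å (bond order 0.70) and O7-O8 1.87 Å (bond order 0.46). At the saddle point the four forming and breaking bonds have come 31% of their way on the mean; its class, 74 steps computed alike, has a median of 26%, with eight of ten from 22% to 32%: this step lies at the upper edge of that span, within a point of its end. Cut in two at their median reaction energy, -41.7 kcal/mol, these steps part so: the more downhill half has its saddle points at a median of 24%, the other half at 28%: in this class the bonds have come less far at the saddle points of the more downhill steps; this step is of the less downhill half. Beside two other classes computed alike, from the most downhill on, each with its median reaction energy and the median of how far the bonds have come at its saddle points: this step's own class, 74 steps: -41.7 kcal/mol, 26%; 124 steps of the kind a transfer of two hydrogens from formic acid to a carbonyl group, drawn as one step: -17.4 kcal/mol, 42%; 167 steps of the kind a [1,7]-sigmatropic hydrogen shift: -1.8 kcal/mol, 49%. In this step's class the bonds have come within 6 points of the class's median in eight of ten or more of the steps: so much to allow for on a next step of the class; less far the more downhill that next step is. Oxidised sulfur needs a larger basis than def2-SVP. On the same geometries the more reliable ωB97M-V/def2-TZVP gives this step a reaction energy of -45.3 kcal/mol. At ωB97M-V/def2-TZVP the median reaction energy for this step's class would be about -52 kcal/mol in place of -41.7 kcal/mol.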